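`O=[C:8]1[O:4][C@H:6]2[CH:10]=[CH:5][C@:11]1(Cl)[CH:7]=[C:1]2C1CC1`

The bridgehead C11 carries a chlorine atom and is bonded to the carbonyl carbon C8. The other bridgehead, C6, carries one hydrogen and the ring oxygen O4. Next to C6 stands C1, which bears the cyclopropyl group. The carbon ring of the reactant has six members, and a bridge of two atoms spans it. That ring holds the double bonds C5-C10 and C7-C1.

What does the step do to this frame? As drawn, it is `O=[C:8]1[O:4][C@H:6]2[CH:10]=[CH:5][C@:11]1(Cl)[CH:7]=[C:1]2C1CC1>>O=[C:8]=[O:4].Cl[c:11]1[cH:5][cH:10][cH:6][c:1](C2CC2)[cH:7]1`. As drawn, from left to right, this step is a retro-Diels-Alder loss of carbon dioxide from the bicyclic adduct of a 2-pyrone and an alkyne. Two bonds break, C11-C8 and C6-O4. The bridge atoms C8 and O4 leave as carbon dioxide, and the six ring carbons remain as a benzene ring with the chlorine atom and the cyclopropyl group.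

What should such a step release, and what should it cost? The forecaster reasoned that the new benzene ring and the free carbon dioxide should release a large amount of energy. The forecaster argued that the bridged framework should also give up energy on fragmentation. For the climb, the forecaster thought the developing benzene ring should ease the saddle point. It reasoned that the ester group should accept charge as the bonds lengthen, and it reasoned that the chlorine on C11 should ease the stretching of C11-C8. It expected an early loss of the weaker bond C6-O4 to help too.

How high is the climb, then? Energies are given in electronic energy at ωB97M-V/def2-TZVP//B3LYP-D3(BJ)/def2-SVP in the gas phase, unless something else is named, and a barrier is counted from the reactant at its lowest located minimum. The calculation arrives at a barrier of 19.6 kcal/mol in electronic energy above the reactant at its lowest located minimum at ωB97M-V/def2-TZVP//B3LYP-D3(BJ)/def2-SVP in the gas phase. The blind forecast of 24.0 kcal/mol for the barrier in electronic energy above the reactant at its lowest located minimum at ωB97M-V/def2-TZVP//B3LYP-D3(BJ)/def2-SVP in the gas phase was 4.4 kcal/mol too high.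

From where else can that climb be counted? The path has a starting point of its own, and from that minimum the calculation has a barrier of 19.6 kcal/mol in electronic energy above the minimum at the reactant end of the path at ωB97M-V/def2-TZVP//B3LYP-D3(BJ)/def2-SVP in the gas phase.

How does the climb read across levels of theory? On the geometries optimised at B3LYP-D3(BJ)/def2-SVP, the saddle point's and those of the minima on both sides, the barrier in electronic energy above the reactant at its lowest located minimum in the gas phase comes to 14.8 kcal/mol at B3LYP-D3(BJ)/def2-SVP, 14.5 kcal/mol at B3LYP/6-31G(d), 19.6 kcal/mol at M06-2X/6-311+G(d,p), 19.9 kcal/mol at ωB97X-D/def2-SVP and 19.6 kcal/mol at ωB97M-V/def2-TZVP. Taken one at a time, going from B3LYP-D3(BJ)/def2-SVP to B3LYP/6-31G(d)//B3LYP-D3(BJ)/def2-SVP, in electronic energy in the gas phase, moves the barrier, counted from the reactant at its lowest located minimum, by 0.3 kcal/mol, which counts as about the same. Going from B3LYP-D3(BJ)/def2-SVP to M06-2X/6-311+G(d,p)//B3LYP-D3(BJ)/def2-SVP, in electronic energy in the gas phase, raises the barrier, counted from the reactant at its lowest located minimum, by 4.8 kcal/mol. On the same geometries, going from B3LYP-D3(BJ)/def2-SVP to ωB97X-D/def2-SVP//B3LYP-D3(BJ)/def2-SVP, in electronic energy in the gas phase, raises the barrier, counted from the reactant at its lowest located minimum, by 5.1 kcal/mol.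

Where does the step lead? The path ends with a -50.1 kcal/mol reaction energy in electronic energy between the minima at the two ends of the path at ωB97M-V/def2-TZVP//B3LYP-D3(BJ)/def2-SVP in the gas phase. The calculation also holds a -56.0 kcal/mol reaction energy in electronic energy between the minima at the two ends of the path at B3LYP-D3(BJ)/def2-SVP in the gas phase. The two sides show a -46.8 kcal/mol reaction energy in electronic energy between the separate, relaxed molecules of the two sides at ωB97M-V/def2-TZVP//B3LYP-D3(BJ)/def2-SVP in the gas phase. The blind forecast of -46.0 kcal/mol for the reaction energy in electronic energy between the separate, relaxed molecules of the two sides at ωB97M-V/def2-TZVP//B3LYP-D3(BJ)/def2-SVP in the gas phase was 0.8 kcal/mol too high, which counts as a hit.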